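Read from left to right, the case is drawn as `COC(=O)[C:3]1=[C:7](C(F)(F)F)[CH2:2][N:8]=[N:6][CH2:5]1>>COC(=O)[C:3]([C:7](C(F)(F)F)=[CH2:2])=[CH2:5].[N:8]#[N:6]`. As drawn, from left to right, this step is a retro-Diels-Alder loss of dinitrogen from a 3,6-dihydropyridazine to a diene.

In the reactant `COC(=O)[C:3]1=[C:7](C(F)(F)F)[CH2:2][N:8]=[N:6][CH2:5]1`, the carbons that lose their bonds to nitrogen, C2 and C5, are both methylene carbons, each carrying two hydrogens and no substituent. Beside them stand the two carbons of the ring double bond: C7, bonded to C2, bears the trifluoromethyl group, and C3, bonded to C5, bears the methyl ester group. The six-membered ring is completed by N6 and N8, joined by a double bond, with N6 bonded to C5 and N8 bonded to C2. Two bonds break, C2-N8 and C5-N6. N6-N8 rises to a triple bond in dinitrogen, `N#N`. In the carbon skeleton, C2-C7 rises to a double bond, C3-C5 rises to a double bond, and C7-C3 drops to a single bond. The resulting open-chain diene, `[CH2:5]=[C:3]([C:7](=[CH2:2])C(F)(F)F)C(=O)OC`, has C2 and C5 as its two terminal methylene carbons.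

A barrier is counted from the reactant at its lowest located minimum; every structure stays as optimised in the gas phase; a solvent model changes the energy alone; all barriers rest on electronic energies from B3LYP-D3(BJ)/def2-SVP. This step's barrier is 9.0 kcal/mol in the gas phase and 9.8 kcal/mol in a conductor-like polarizable continuum model of toluene: the change of medium shifts the barrier by +0.8 kcal/mol. In the class as counted, 345 steps, the shifts centre on a median of +1.0 kcal/mol, with eight of ten inside +0.5 kcal/mol to +1.2 kcal/mol; this step belongs to those counted and lies within that span. When a further step of the class is taken up, add 1.0 kcal/mol to its barrier in the gas phase to estimate the one in the conductor-like model of toluene, the margin being 0.5 kcal/mol, the farthest that the span runs from its median; the margin is on the shift alone, not on how true the continuum model is. Carried out on this step, the rule gives 9.0 kcal/mol plus 1.0 kcal/mol, that is 10.0 kcal/mol; in the conductor-like model of toluene the calculation finds 9.8 kcal/mol, a distance of 0.2 kcal/mol, inside the margin; without the 1.0 kcal/mol of the rule the gap is 0.8 kcal/mol.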